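The bonds that have to break in `CC[C@H]1[C@H](C=O)[C@@H:3]2[CH:4]=[N:8][C@@:1]1(C)[N:9]=[N:5]2>>CC[C@H]1[C@H](C=O)[CH:3]=[CH:4][N:8]=[C:1]1C.[N:5]#[N:9]` are C1-N9 and N5-C3.

The step drawn here, read from left to right, is a retro-Diels-Alder loss of dinitrogen from the bridged adduct of an azine and an alkene or allene.

What is the molecule on the left? In `CC[C@H]1[C@H](C=O)[C@@H:3]2[CH:4]=[N:8][C@@:1]1(C)[N:9]=[N:5]2`, two bridgehead carbons are linked by three bridges of two atoms each. C1 and C3 are those bridgeheads. One bridge, of N9 and N5, holds a nitrogen-nitrogen double bond; a second, of N8 and C4, holds a carbon-nitrogen double bond; the third consists of two saturated carbons.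

What stands on the right? Two separate molecules: `[N:5]#[N:9]`, the dinitrogen built from N5 and N9, and `CC[C@@H]1C(C)=NC=C[C@H]1C=O`, a six-membered ring with one nitrogen in it.

Which bonds are new on the product side? Between atoms that stand apart in the reactant, none has to be made. The new bonding lies between atoms already joined. N9-N5 rises to a triple bond. C1-N8 rises to a double bond, and C3-C4 rises to a double bond. C4-N8 drops to a single bond.

What sits at the reacting atoms? C1 carries a methyl group, while C3 and C4 carry one hydrogen each, and N8 carries none. C1 and C3 are stereocentres on the left only. The ethyl group stands on the ring carbon bonded to C1, and the formyl group on the ring carbon bonded to C3.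

Both reaction energies are differences between the separate, relaxed molecules of the two sides, product side less reactant side; the class is one in which one molecule becomes two; the geometries, the harmonic frequencies and the energies all come from one level, B3LYP-D3(BJ)/def2-SVP in the gas phase; free energies are for ideal gases at 298.15 K, each species at 1 atm.

The correction of this step is -15.4 kcal/mol: its reaction energy is -32.9 kcal/mol in electronic energy and -48.3 kcal/mol in free energy.

-13.2 kcal/mol is the entropy term by itself: splitting one molecule into two trades vibration for translation and rotation; beside the entropy term stands -2.2 kcal/mol of zero-point energy and thermal enthalpy.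

For the 8,144 computed steps of whatever class in which one molecule becomes two, the largest with 24 non-hydrogen atoms, the corrections centre on a median of -15.1 kcal/mol, with four in five between -17.1 kcal/mol and -13.3 kcal/mol; without a class to go by, the estimate is the electronic reaction energy less 15.1 kcal/mol, give or take 2.0 kcal/mol. The margin is too narrow for some kinds of splitting, though, which take off about 18 kcal/mol.

Set apart as this class, 538 counted steps show a median correction of -15.3 kcal/mol, with -15.8 kcal/mol to -14.9 kcal/mol for four in five; this step's own correction lies inside that range.

Knowing the class sharpens the estimate: take 15.3 kcal/mol off the electronic reaction energy of a further step to reach the one in free energy, margin 0.5 kcal/mol, that range's farthest reach from its median; neither margin says how accurate a reaction energy is at this level: each measures the spread of the correction.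

For this step the coarser estimate is -48.0 kcal/mol, the computed value -48.3 kcal/mol: 0.3 kcal/mol away, inside the coarser rule's margin of 2.0 kcal/mol.

The class's rule, worked likewise: -32.9 kcal/mol less 15.3 kcal/mol gives -48.2 kcal/mol, 0.1 kcal/mol from the computed -48.3 kcal/mol, inside the class's margin of 0.5 kcal/mol; on this step the class's rule is the closer of the two.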